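I start from the drawing: `c1cncc([C:9]([CH:4]=[C:6]=[O:8])=[O:5])c1.CO[C:10]#[CH:7]>>CO[c:10]1[o:5][c:9](-c2cccnc2)[cH:4][c:6](=[O:8])[cH:7]1`. The forecaster thought at once of a four-atom chain from O5 through C9 and C4 to C6 that should take up a two-atom alkyne.

The step drawn here, read from left to right, is a [4+2] cycloaddition of an alpha-oxoketene with an alkyne to a 4H-pyran-4-one.

Partner A is `[O:8]=[C:6]=[CH:4][C:9](=[O:5])c1cccnc1`, which bears C4, O5, C6, O8 and C9, and partner B is `[CH:7]#[C:10]OC`, which bears C7 and C10.

I read the structures before anything else. Two bonds form: O5-C10 and C6-C7. C10 carries the methoxy group. C7 carries a hydrogen and keeps it. C9 carries the pyridine ring. C6 is the ketene carbon, joined to C4 and O8. The product has a six-membered ring of one oxygen and five carbons. The triple bond of partner B ends up inside that ring. Nothing leaves. Every atom of both partners stays in the product. I commit to that reading and move on.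

The forecaster reasoned next from polarity. C6 should be the most electrophilic site of partner A. O5 should be the nucleophilic end of the chain. The forecaster expected the methoxy group to push electron density onto C7, and it reasoned that C10 would be the electrophilic site of partner B. The forecaster concluded that C6-C7 should form far ahead of O5-C10. It pictured the carbon-carbon bond well advanced at the transition state, and it pictured the carbon-oxygen bond barely begun. The forecaster judged the alkyne strongly activated and the ketene highly reactive, so a low barrier should result. The forecaster assumed a strongly downhill reaction. It inferred from this and from the loose oxygen-carbon contact that the transition state should lie early.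

Now the calculation. I begin with the frontier orbitals. Partner B has the HOMO of partner B at -6.6 eV at B3LYP-D3(BJ)/def2-SVP. Partner A has the LUMO of partner A at -2.1 eV at B3LYP-D3(BJ)/def2-SVP. I set the two possible pairings side by side. The gap from the HOMO of partner A to the LUMO of partner B at B3LYP-D3(BJ)/def2-SVP, 8.4 eV, is larger than the gap from the HOMO of partner B to the LUMO of partner A at B3LYP-D3(BJ)/def2-SVP, 4.5 eV.

Next, the saddle point itself. It has a single imaginary frequency of 247i cm-1. I need a convention for its height. Barriers are counted from the separated molecules; unless something else is named they are given in electronic energy with zero-point energy, in the gas phase, at ωB97M-V/def2-TZVP//B3LYP-D3(BJ)/def2-SVP. Bending each partner into its saddle-point shape costs energy, and contact between the bent partners pays energy back. The 16.3 kcal/mol of electronic energy to distort partner A, the 5.1 kcal/mol of electronic energy to distort partner B and the electronic interaction energy of -18.4 kcal/mol between them add up to the barrier of 3.0 kcal/mol in electronic energy above the separated molecules at B3LYP-D3(BJ)/def2-SVP in the gas phase. Now I keep the same geometries and change the functional. The barrier in electronic energy with zero-point energy above the separated molecules in the gas phase, always with the saddle point and the minima on both sides as optimised at B3LYP-D3(BJ)/def2-SVP, comes to 3.8 kcal/mol at B3LYP-D3(BJ)/def2-SVP, 10.9 kcal/mol at M06-2X/def2-TZVP, 10.2 kcal/mol at ωB97X-D/6-311+G(d,p), 11.3 kcal/mol at ωB97X-D/def2-TZVP and 10.7 kcal/mol at ωB97M-V/def2-TZVP. The blind forecast of 12.0 kcal/mol for the barrier in electronic energy with zero-point energy above the separated molecules at ωB97M-V/def2-TZVP//B3LYP-D3(BJ)/def2-SVP in the gas phase lies 1.3 kcal/mol over the calculated value and counts as a hit.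

On to the geometry. I take the carbon-carbon contact. The optimised structure has C6-C7 at 2.13 Å at the transition state. The forecast of 2.10 Å for C6-C7 is 0.03 Å shorter than the calculated value and counts as a hit. The finished ring has C6-C7 at 1.46 Å at the product end of the path.

I move to the carbon-oxygen contact. Here the saddle point has O5-C10 at 2.66 Å at the transition state. The forecast of 2.70 Å for O5-C10 is 0.04 Å longer than the calculated value and counts as a hit. The finished ring has O5-C10 at 1.35 Å at the product end of the path.

One question remains: how far along is the saddle point? I need a measure for that. By bond order is meant the Wiberg bond order in the IAO basis, by charge the IAO charge, at B3LYP-D3(BJ)/def2-SVP. I look at the flow of charge between the partners. Partner A has taken up 0.23 e of charge at the transition state, and partner B has given up 0.23 e of charge at the transition state. The chain inside partner A carries a bond order of 1.17 for C9-C4 at the transition state and a bond order of 1.47 for C4-C6. The two new contacts carry a bond order of 0.29 for C6-C7 and a bond order of 0.02 for O5-C10. In terms of progress, C6-C7 stands at 26% of its change in bond order, and O5-C10 stands at 2% of its change in bond order. The two forming bonds have made 14% of their change in bond order on average. The blind forecast that the transition state would be early holds: the saddle point is early.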